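`COC(=O)[C:6]1=[CH:9][CH:7]=[CH:5][CH2:1][S:2]1>>COC(=O)[C:6](/[CH:9]=[CH:7]\[CH:5]=[CH2:1])=[S:2]`

`CC(=O)[C:6]1=[CH:9][CH:7]=[CH:5][CH2:1][S:2]1>>CC(=O)[C:6](/[CH:9]=[CH:7]\[CH:5]=[CH2:1])=[S:2]`

One class holds both reactions shown: taken from left to right as drawn, either one is a six-electron ring opening of a 2H-thiopyran, in which the bond from sulfur to the saturated ring carbon breaks, to an open-chain thiocarbonyl compound with a cis middle double bond.

The single change between the two structures is the group on C6: the methoxycarbonyl member bears a methoxycarbonyl group there, the acetyl member an acetyl group. On the left-hand side of each reaction stands a six-membered ring of one sulfur atom and five carbon atoms. In this ring S2 is bonded to the saturated carbon C1 and to C6, and the two double bonds are C9-C6 and C5-C7. On the right-hand side stands an open chain, with sulfur at one end as part of a thiocarbonyl group and the methylene carbon C1 at the other. The changes in bonding are the same for both members. The S2-C1 bond breaks, and the right-hand side has no bond between these two atoms. S2-C6, C1-C5 and C7-C9 each rise to a double bond; C5-C7 and C9-C6 each drop to a single bond. The varied group stands on C6 on both sides, and C6 is itself an atom whose bonds change. On the left-hand side, C6 is next to S2, one end of the bond that breaks; on the right-hand side, C6 is the thiocarbonyl carbon.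

For both members the reaction energy is taken between the reactant and the product, each at its lowest located minimum, right-hand side less left-hand side; the level B3LYP-D3(BJ)/def2-SVP and electronic energy are common to the four reaction energies; reactants and products keep their gas-phase structures, and the solvent model is applied to these in a single-point calculation; which member has the lower, that is the more negative, reaction energy is said only for differences above 1.0 kcal/mol.

Taken in the gas phase, the reaction energy is 19.2 kcal/mol in the methoxycarbonyl member's case and 16.4 kcal/mol in the acetyl member's; the acetyl member's reaction energy is the lower of the two, by 2.8 kcal/mol.

The methoxycarbonyl member's reaction energy in a conductor-like polarizable continuum model of acetonitrile amounts to 19.3 kcal/mol, the acetyl member's to 17.6 kcal/mol; the acetyl member's reaction energy is the lower of the two, by 1.7 kcal/mol.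

The acetyl member's reaction energy less the methoxycarbonyl member's equals the energy of an exchange on paper, in which the acetyl member's reaction runs forwards and the methoxycarbonyl member's backwards.

The step from the gas phase to the conductor-like model of acetonitrile changes the reaction energy of the methoxycarbonyl member by +0.1 kcal/mol and that of the acetyl member by +1.2 kcal/mol; the difference between the two changes by 1.1 kcal/mol, from -2.8 kcal/mol to -1.7 kcal/mol.

For this class the count runs over 222 pairs, which draw on 205 reactions: signs aside, the median is 1.5 kcal/mol for a reaction energy's shift and 0.6 kcal/mol for a difference's change, and 1.3 kcal/mol bounds the change in eight pairs out of ten; 181 pairs can be ranked in the gas phase, and in the conductor-like model of acetonitrile the ranking is unchanged in 173, reversed in none and lost, as too close, in 8; this pair is part of that count.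

In the case of one more pair from this class, take the difference in the conductor-like model of acetonitrile to be its value in the gas phase: within 1.3 kcal/mol of that value eight times out of ten; in 173 of the 181 ranked pairs the lower member stays the same; one reaction energy alone shifts by 1.5 kcal/mol in the median, at least double the 0.6 kcal/mol of a difference; the 1.3 kcal/mol reflects how the differences scatter, not how accurate the continuum model is.

Carried over unchanged, this pair's difference would be off by 1.1 kcal/mol, within the 1.3 kcal/mol allowed; in the gas phase as in the conductor-like model of acetonitrile, the lower reaction energy belongs to the acetyl member.

How often such an estimate holds was counted on some computed cases of the class; for further cases it may hold less often.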